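`C/[CH:7]=[CH:2]/[CH:4]=[CH:1]/Cl.c1coc([CH:9]=[O:3])n1`

The chlorine stands on C1 and the methyl group on C7, the two ends of the diene chain, while C2 and C4 between them carry only hydrogen. C9 is the aldehyde carbon and O3 its oxygen; C9 is bonded to the oxazole ring at the ring carbon between the ring oxygen and the ring nitrogen. The reaction as drawn is `C/[CH:7]=[CH:2]/[CH:4]=[CH:1]/Cl.c1coc([CH:9]=[O:3])n1>>C[C@H:7]1[CH:2]=[CH:4][C@@H:1](Cl)[O:3][C@H:9]1c1ncco1`. As drawn, from left to right, this step is a hetero-Diels-Alder reaction of a diene with a heterodienophile. C7-C9 forms and C1-O3 forms, which closes a ring through C7, C2, C4, C1, O3 and C9. C2-C4 rises to a double bond, while C7-C2, C4-C1 and C9-O3 each drop to a single bond. The transition state is endo, with a ring of six reacting atoms.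

From the structures one would expect the carbonyl to be a mediocre dienophile next to an activated alkene. The forecaster reasoned that the oxazole ring on C9 would lower the accepting orbital of the carbonyl and help the step. It reasoned that the diene would have to twist out of its planar conjugation. For the overall energy, the forecaster thought the new cyclic ether should add some stabilization. It expected the lost conjugation of the diene and of the carbonyl with its ring to offset part of that. The step should still run downhill.

Turning to the calculation, unless something else is named, an energy here is an electronic energy at ωB97M-V/def2-TZVP on geometries from B3LYP-D3(BJ)/def2-SVP in the gas phase and a barrier is counted from the separated molecules. On this footing the saddle point stands at a 21.6 kcal/mol barrier at ωB97M-V/def2-TZVP//B3LYP-D3(BJ)/def2-SVP in the gas phase, in electronic energy, above the separated molecules. The blind forecast of 27.5 kcal/mol for the barrier in electronic energy above the separated molecules at ωB97M-V/def2-TZVP//B3LYP-D3(BJ)/def2-SVP in the gas phase proved 5.9 kcal/mol too high.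

The same saddle point carries a different number in each kind of energy. With zero-point energy it stands at a 23.3 kcal/mol barrier at ωB97M-V/def2-TZVP//B3LYP-D3(BJ)/def2-SVP in the gas phase, in electronic energy with zero-point energy, above the separated molecules. Enthalpy places it at a 22.4 kcal/mol barrier at ωB97M-V/def2-TZVP//B3LYP-D3(BJ)/def2-SVP in the gas phase, in enthalpy, above the separated molecules. The free energy of activation is the difference in Gibbs free energy between the transition state and its starting point. The harmonic treatment yields a 36.7 kcal/mol barrier at ωB97M-V/def2-TZVP//B3LYP-D3(BJ)/def2-SVP in the gas phase, in free energy (harmonic, 1 atm), above the separated molecules. The treatment of the low modes after Grimme yields a 37.4 kcal/mol barrier at ωB97M-V/def2-TZVP//B3LYP-D3(BJ)/def2-SVP in the gas phase, in free energy (low modes after Grimme, 1 atm), above the separated molecules. A change of standard state gives a 34.8 kcal/mol barrier at ωB97M-V/def2-TZVP//B3LYP-D3(BJ)/def2-SVP in the gas phase, in free energy (harmonic, 1 M), above the separated molecules. Its counterpart with the Grimme low modes is a 35.5 kcal/mol barrier at ωB97M-V/def2-TZVP//B3LYP-D3(BJ)/def2-SVP in the gas phase, in free energy (low modes after Grimme, 1 M), above the separated molecules.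

The complex of the two partners is the other starting point. From it the calculation reaches a 24.9 kcal/mol barrier at ωB97M-V/def2-TZVP//B3LYP-D3(BJ)/def2-SVP in the gas phase, in electronic energy, above the complex of the two partners. The harmonic free energy from that complex comes to a 28.2 kcal/mol barrier at ωB97M-V/def2-TZVP//B3LYP-D3(BJ)/def2-SVP in the gas phase, in free energy (harmonic, 1 atm), above the complex of the two partners. With the Grimme low modes the same start gives a 27.4 kcal/mol barrier at ωB97M-V/def2-TZVP//B3LYP-D3(BJ)/def2-SVP in the gas phase, in free energy (low modes after Grimme, 1 atm), above the complex of the two partners.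

Beyond the saddle point lies the product. The path ends with a reaction energy of -24.8 kcal/mol at ωB97M-V/def2-TZVP//B3LYP-D3(BJ)/def2-SVP in the gas phase, in electronic energy, between the minima at the two ends of the path. Its companion figure is a reaction energy of -20.8 kcal/mol at B3LYP-D3(BJ)/def2-SVP in the gas phase, in electronic energy, between the minima at the two ends of the path. The step closes with a reaction energy of -29.0 kcal/mol at ωB97M-V/def2-TZVP//B3LYP-D3(BJ)/def2-SVP in the gas phase, in electronic energy, between the separate, relaxed molecules of the two sides. On the energy of the whole step, the blind forecast of -19.0 kcal/mol for the reaction energy in electronic energy between the separate, relaxed molecules of the two sides at ωB97M-V/def2-TZVP//B3LYP-D3(BJ)/def2-SVP in the gas phase proved 10.0 kcal/mol too high.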